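`O=[N+]([O-])c1ccc(C[CH2:9][C:3](=O)[CH:2]=[N+:4]=[N-:1])cc1`

C9-C2 forms in the reaction `O=[N+]([O-])c1ccc(C[CH2:9][C:3](=O)[CH:2]=[N+:4]=[N-:1])cc1>>[N:1]#[N:4].O=[N+]([O-])c1ccc(C[CH2:9][CH:2]=[C:3]=O)cc1`. C9-C3 breaks in the same step. C2-N4 breaks in the same step too.

The step drawn here, read from left to right, is a Wolff rearrangement.

The reactant is a diazo ketone. Its chain links the aryl ring through a benzylic methylene carbon and a methylene carbon, C9, to the carbonyl carbon C3, and C3 is bonded to C2, the carbon of the diazo group. The aryl ring is a benzene ring with a nitro group para to that chain. C2 carries one hydrogen and is bonded to N4, the middle nitrogen of the diazo group; N4 bears the formal positive charge and the terminal atom N1 the formal negative charge. C3 carries the carbonyl oxygen and no hydrogen. The two products are dinitrogen, made of N1 and N4, and a ketene. On leaving C2, N4 takes N1 with it, and the N4-N1 bond, drawn double in the reactant, is drawn triple in dinitrogen, where neither nitrogen bears a formal charge. C9 passes from C3 to its neighbour C2 and takes the chain with it. In the ketene, C2 carries C9 and the hydrogen, and C3-C2 rises to a double bond; C3 then has two double bonds, one to C2 and one to the oxygen.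

No structure was relaxed in a solvent model: each such model acts on the gas-phase geometries as they are; a barrier is counted from the reactant at its lowest located minimum; one level serves throughout, B3LYP-D3(BJ)/def2-SVP, and the energies are electronic. From a conductor-like polarizable continuum model of acetonitrile to the SMD (solvation model based on density) continuum model of acetonitrile this step's barrier goes from 43.2 kcal/mol to 43.6 kcal/mol: a change of +0.4 kcal/mol. Taking the 110 counted steps of the class together, the barrier shifts by a median of +0.6 kcal/mol, in eight of ten steps by +0.3 kcal/mol to +0.8 kcal/mol; this step, itself counted, lies within that span. As for a further step of this class, to get the barrier in the SMD model of acetonitrile, add 0.6 kcal/mol to the one in the conductor-like model of acetonitrile, plus or minus 0.3 kcal/mol, the span's greatest distance from the median; the margin is on the shift alone, not on how true either model is. For the step at hand, 43.2 kcal/mol plus 0.6 kcal/mol gives 43.8 kcal/mol; the calculation in the SMD model of acetonitrile gives 43.6 kcal/mol, and that leaves 0.2 kcal/mol, inside the margin; the barrier in the conductor-like model of acetonitrile, left as it is, lies 0.4 kcal/mol from the value computed in the SMD model of acetonitrile. On the same geometries the more reliable ωB97M-V/def2-TZVP puts this step's gas-phase barrier 9.3 kcal/mol lower than B3LYP-D3(BJ)/def2-SVP does.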